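Both reactions start from the same molecule, `[S-:6][N+:4]#[C:3]c1ccc(Cl)cc1`, in which C3 carries a chloroaryl ring and is joined to N4, with S6 bonded to N4 at the end of the chain. The partner is a terminal alkyne: `[CH:2]#[C:1]OCC` in the ethoxy member and `[CH:2]#[C:1]C` in the methyl member. The one group that differs stands directly on C1, an atom that gains a bond, while C2 carries only its hydrogen. As drawn, C3-C1 forms and S6-C2 forms. C1-C2 and C3-N4 are triple bonds in the reactants and become bonds of the new ring. Each product, `CCOc1csnc1-c1ccc(Cl)cc1` or `Cc1csnc1-c1ccc(Cl)cc1`, holds a five-membered ring with sulfur and nitrogen side by side.

The forecaster reasoned that the ethoxy group would raise the alkyne's highest occupied orbital and concentrate it on C2. Positive charge would build up on C1 as S6 attaches to C2, and oxygen lone pairs should stabilise it. A methyl group was thought to do this only weakly. Some conjugation in the starting ethoxy alkyne would be given up on the way, but the forecaster judged that loss the smaller effect. The forecaster concluded that the ethoxy member would have the distinctly lower barrier, and it guessed a definite size for the gap.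

Barriers are counted from the separated molecules; unless something else is named they are given in electronic energy, in the gas phase, at ωB97M-V/def2-TZVP//B3LYP-D3(BJ)/def2-SVP. On the direction of the effect, the blind forecast that the ethoxy member would have the lower barrier holds: the barrier in electronic energy above the separated molecules at ωB97M-V/def2-TZVP//B3LYP-D3(BJ)/def2-SVP in the gas phase for the methyl member, 13.3 kcal/mol, is higher than that for the ethoxy member, 12.1 kcal/mol. The blind forecast of 3.0 kcal/mol for the gap by which the ethoxy member would lie below the other, both barriers taken in electronic energy above the separated molecules at ωB97M-V/def2-TZVP//B3LYP-D3(BJ)/def2-SVP in the gas phase, came out 1.8 kcal/mol too large, which counts as a hit. Set side by side, the barrier in electronic energy above the separated molecules at ωB97M-V/def2-TZVP//B3LYP-D3(BJ)/def2-SVP in the gas phase of the ethoxy member lies 1.2 kcal/mol below that of the methyl member.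

Attention now passes to the transition states themselves, and here bond orders are Wiberg bond orders in the IAO basis, at B3LYP-D3(BJ)/def2-SVP. The varied group stands on C1. The bond to ask about is C3-C1, and then S6-C2. At the transition state of the ethoxy member, S6-C2 and C3-C1 are about equally far along. For the other alkyne, at the transition state of the methyl member, S6-C2 and C3-C1 are about equally far along. Across the pair, the two members are about the same in the mean share of their change in bond order that the two forming bonds have made, the share of its change in bond order that C3-C1 has made, the share of its change in bond order that S6-C2 has made and the synchronicity, all at the transition state. As for the place on the path, the transition state is early in both members.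

What remains is where the step ends, and there the reaction energy in electronic energy between the separate, relaxed molecules of the two sides at ωB97M-V/def2-TZVP//B3LYP-D3(BJ)/def2-SVP in the gas phase for the methyl member, -84.4 kcal/mol, is higher than that for the ethoxy member, -91.8 kcal/mol. One comparison of barriers is left, taken from the method that supplied the geometries: the barrier in electronic energy above the separated molecules at B3LYP-D3(BJ)/def2-SVP in the gas phase for the ethoxy member, 8.0 kcal/mol, is lower than that for the methyl member, 9.9 kcal/mol.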